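`C[C:4]([O:6][C@H:7](C1CC1)[CH:9]=[CH2:1])=[CH2:5]>>C[C:4](=[O:6])[CH2:5][CH2:1]/[CH:9]=[CH:7]\C1CC1` shows an allyl vinyl ether whose ether carbon also carries a cyclopropyl ring; the vinyl part bears a methyl group. The drawn product is an open-chain methyl ketone with a cyclopropyl-substituted alkene. Read off the structures, C5-C1 forms and O6-C7 breaks, and the reacting atoms make up a ring of six atoms at the transition state, in the boat shape.

In e, and in the order reactant end of the path, transition state, product end, the labelled atoms bear these IAO charges, at B3LYP-D3(BJ)/def2-SVP: C5 -0.41, -0.35, -0.28; C4 0.22, 0.28, 0.39; O6 -0.35, -0.46, -0.40; C7 0.09, 0.03, -0.12; C9 -0.13, -0.18, -0.17; C1 -0.29, -0.22, -0.24. O6 is the ether oxygen of the drawing, bonded on one side to the methyl-bearing vinyl carbon and on the other to the carbon that holds the cyclopropyl ring, and it ends as the carbonyl oxygen of the ketone; on the way to the transition state O6 has become more negative by 0.11 e: the largest such shift among the labelled atoms. About half of the shift in charge on the labelled atoms is done by the transition state.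

Bond by bond, the Wiberg order (IAO basis, at B3LYP-D3(BJ)/def2-SVP) at the reactant end of the path, the transition state, the product end: C5-C1 0.01, 0.26, 0.99; O6-C7 0.91, 0.37, 0.00; C4-O6 1.06, 1.37, 1.88; C7-C9 1.00, 1.33, 1.89; C5-C4 1.82, 1.50, 0.98; C9-C1 1.97, 1.59, 1.02. O6-C7 is the bond between the ether oxygen and the cyclopropyl-bearing carbon, while C5-C1 joins the two terminal methylene carbons of the vinyl and allyl groups; among the bonds that form or break the one furthest along at the transition state is O6-C7, which breaks, at 60% of its change in bond order; the one least far along is C5-C1, which forms, at 26%. Over the bonds that form or break (C5-C1 and O6-C7), and not over those that only change their order, the synchronicity at the transition state comes to 0.61; at 1 all of them would have gone through the same share of their change in bond order. Two of the changing bonds end at the oxygen, the one to the allyl carbon and the one to the vinyl carbon. The Wiberg orders of an atom's own changing bonds, summed at the reactant end of the path, then at the transition state, then at the product end: O6 (O6-C7 and C4-O6): 1.97, 1.74, 1.88, with its lowest value at the transition state. For the passage of the allyl vinyl ether through the boat-shaped ring the calculation gives a 34.8 kcal/mol barrier in electronic energy above the reactant at its lowest located minimum at ωB97M-V/def2-TZVP//B3LYP-D3(BJ)/def2-SVP in the gas phase.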